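Looking at `S=C1N[C@@H:8](C(=C(N1)C(C)C)C(OCC)=O)c1cc(ccc1)O.c1cccc2c1C(=O)[N:7](C2=O)[O:1]>>C(C1NC(=S)N[C:8](c2cccc(O)c2)C=1C(=O)OCC)(C)C.c1cccc2C([N:7]([OH:1])C(=O)c12)=O`, the forecaster thought that the ring carbon C8 was unusually activated. In kind, the step is a hydrogen atom transfer to the phthalimide N-oxyl radical.

The forecaster reasoned that C8 was benzylic to the hydroxyphenyl ring, carried a ring nitrogen with its lone pair, and was allylic to a ring double bond conjugated with the ester group. It reasoned that the radical left behind should be delocalised over the aryl ring and the enamine-ester system, but it was mistaken to include the ester, which sits on the middle carbon of the allyl unit and is only cross-conjugated. The forecaster concluded that the C8-H8 bond should be weak and that the new oxygen-hydrogen bond should be comparatively strong. It expected the step to be clearly exothermic.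

The forecaster argued that the electrophilic oxyl oxygen should pair well with a nitrogen-substituted hydrogen donor, and that partial charge transfer should help the transition state. It reasoned that planarisation at C8 should be only partly developed at the transition state, so the barrier should not vanish. The forecaster expected free energy corrections to raise the electronic barrier, because the transition state should be more rigid. It also expected the lost zero-point energy in the stretching mode to lower that barrier partly.

For the shape of the transition state, the forecaster reasoned that an exothermic step should make it slightly early. It expected a stretched C8-H8 bond and an H8-O1 bond a little longer than that, in a nearly symmetric transfer that leaned toward the reactants.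

Now to the calculation. For everything that comes next, barriers count from the partners' complex, as gas-phase free energy (298 K and 1 atm, low modes treated after Grimme). The energies and structures come from OrbMol v2, a neural network potential. The potential was built to copy ωB97M-V with def2-TZVPD. A small network taught on similar steps at the potential's target DFT level corrected the electronic energies.

How high does the step stand? The calculation arrives at a barrier that comes to 12.3 kcal/mol. The blind forecast of 9.0 kcal/mol for the barrier came out 3.3 kcal/mol too low. Next comes an energy change of -9.3 kcal/mol between the path's two minima, the products lying together as one complex. The start is one located arrangement of the partners, in one conformer, which need not be the lowest.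

The geometry is what a chemist would look at now, beginning with the carbon that gives up its hydrogen. The bond that breaks shows C8-H8 measuring 1.10 Å at the path's reactant end and C8-H8 at 1.26 Å at the transition state. The guess of 1.25 Å for C8-H8 lay 0.01 Å too short.

The oxygen that receives the hydrogen is bonded to the ring nitrogen of the phthalimide oxyl. That neighbouring bond has N7-O1 measuring 1.25 Å at the start of the path, N7-O1 at 1.32 Å in the transition state and N7-O1 at 1.36 Å at the path's end.

That leaves the new bond to oxygen. The optimised structures give an H8-O1 distance of 0.97 Å at the path's product end, against H8-O1 at 1.32 Å in the transition structure. The forecast of 1.30 Å for H8-O1 came out 0.02 Å too short. The correction enters the electronic energy only, and the thermal terms are the potential's own.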